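What bonds change in the step `[N-:2]=[N+:9]=[O:8].CC(C)C[CH:4]=[C:1](C)C>>CC(C)C[C@@H:4]1[N:2]=[N:9][O:8][C:1]1(C)C`, and how high is its barrier?

C1 of the alkene `C[C:1](C)=[CH:4]CC(C)C` carries two methyl groups, whereas C4 carries one hydrogen and an isobutyl group, whose methylene stands next to C4; the other partner, `[N-:2]=[N+:9]=[O:8]`, is an open chain of three atoms, with N2 at one end under a negative formal charge, N9 in the middle under a positive one, and O8 at the other end.

The step drawn here, read from left to right, is a 1,3-dipolar cycloaddition of nitrous oxide to an alkene.

Two bonds form: O8-C1 joins the oxygen end of the chain to the carbon with the two methyl groups, and N2-C4 joins the nitrogen end to the carbon with the isobutyl group. C1-C4 drops to a single bond, and O8-N9 drops to a single bond. The product `CC(C)C[C@@H:4]1[N:2]=[N:9][O:8][C:1]1(C)C` has a new five-membered ring of C1, C4, N2, N9 and O8 and carries no formal charges; C1 now bears O8 and its two methyl groups, and C4, a stereocentre as drawn, bears N2, its hydrogen and the isobutyl group.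

The geometries come from B3LYP-D3(BJ)/def2-SVP; the barriers, electronic energies in the gas phase, count from the separated molecules. This step's barrier is 28.4 kcal/mol at B3LYP/def2-SVP and 22.3 kcal/mol at B3LYP-D3(BJ)/def2-SVP: it moves by -6.1 kcal/mol. Computed alike, 284 steps of its class show a median move of -5.6 kcal/mol; eight of ten are found in the span from -6.5 kcal/mol to -4.7 kcal/mol: this step lies inside that span. For a next step computed alike, put the B3LYP-D3(BJ)/def2-SVP barrier at the B3LYP/def2-SVP barrier plus the class's median, allowance 0.9 kcal/mol: in eight of ten cases or more a counted step stayed within the allowance. Left as they are, this step's two barriers are 6.1 kcal/mol apart; the class's median added gives a sum of 22.8 kcal/mol, 0.5 kcal/mol away: within the allowance. The 284 steps counted include this step.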